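Notes to self on a one-step rearrangement, forecast against calculation. The forecaster saw the two drawn structures, the list of bonds that change, the level and the medium. It saw no energy, no distance and no bond order from the calculation.

What the drawings show. The reactant is `[H]/[O+:1]=[C-:8]/[CH2:7]/[C:3](O)=N/C` and the product is `C/N=[C:3](\O)[C:8]([OH:1])=[CH2:7]`. In the reactant C8 carries the hydroxyl oxygen O1 and is bonded to the methylene carbon C7. C7 in turn is bonded to C3, the carbon that bears a hydroxyl group and the imine nitrogen with its methyl group. In the product C3 sits on C8. C3-C8 forms. C3-C7 breaks. C3 therefore moves from one neighbour to the next, and the three reacting carbons C3, C7 and C8 make up a ring of three atoms at the saddle point.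

The forecaster's reasoning on the barrier went as follows. The forecaster pictured the step as a shift of C3 into an empty orbital on the carbene carbon C8. The forecaster argued that the migrating carbon could use its own pi system to bridge C7 and C8, so that it should move more readily than a saturated alkyl group would. The forecaster reasoned that the lone pair of O1 would feed into that empty orbital, which should damp the pull on the migrating group and push the cost up. The forecaster concluded that these two effects would leave a real price to pay, with the migrating group expected to take something off it.

On the geometry, the forecaster expected C3 to sit in a roughly symmetric bridge between C7 and C8. The forecaster thought that the shift should be somewhat advanced before the system commits, because it held that the carbene is stabilised. It guessed a stretched breaking bond and a forming contact that would still be the longer of the two. The forecaster judged that both bonds would be developed to a comparable degree, so it expected a central transition state.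

Now the calculation, geometry to start with. On the shape of the path, the path has a single stage. The calculation puts C3-C8 at 1.77 Å and C3-C7 at 1.80 Å at the transition state. For reference, the path begins with a C3-C7 distance of 1.52 Å at the reactant end of the path, and it finishes with a C3-C8 distance of 1.50 Å at the product end of the path.

Next the electronic bookkeeping, where the bond orders are of Wiberg's kind, in the IAO basis and the charges are IAO charges, at B3LYP-D3(BJ)/def2-SVP. The calculation gives C3-C8 with a bond order of 0.55 at the transition state and C3-C7 with a bond order of 0.52. The remaining edge of the ring is C8-C7 with a bond order of 1.36, and the link to oxygen is C8-O1 with a bond order of 1.09. As progress, C3-C8 has covered 55% of the way to its product bond order, and C3-C7 has covered 46% of the way to its product bond order. On average the two forming and breaking bonds stand at 50% of their change in bond order. The charges on the migrating carbon are 0.32 e on C3 at the reactant end of the path and 0.35 e on C3 at the transition state. The methylene carbon has -0.31 e on C7 at the reactant end of the path and -0.20 e on C7 at the transition state.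

Energies. The convention for these notes: the level is ωB97M-V/def2-TZVP//B3LYP-D3(BJ)/def2-SVP in the gas phase and the energies are given in electronic energy, unless something else is named; a barrier is counted from the minimum at the reactant end of the path. The calculation gives a barrier of 26.7 kcal/mol in electronic energy above the minimum at the reactant end of the path at ωB97M-V/def2-TZVP//B3LYP-D3(BJ)/def2-SVP in the gas phase. Checking the functionals against each other, on this one geometry the barrier in electronic energy above the minimum at the reactant end of the path in the gas phase comes to 25.5 kcal/mol at B3LYP-D3(BJ)/def2-SVP, 25.0 kcal/mol at M06-2X/def2-TZVP and 26.7 kcal/mol at ωB97M-V/def2-TZVP. The step as a whole comes with a reaction energy of -45.0 kcal/mol in electronic energy between the minima at the two ends of the path at ωB97M-V/def2-TZVP//B3LYP-D3(BJ)/def2-SVP in the gas phase.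

Verdicts, item by item. On the climb: the blind forecast of 26.0 kcal/mol for the barrier in electronic energy above the minimum at the reactant end of the path at ωB97M-V/def2-TZVP//B3LYP-D3(BJ)/def2-SVP in the gas phase came out 0.7 kcal/mol too low, which counts as a hit. On the forming bond: the blind forecast of 2.05 Å for C3-C8 at the transition state came out 0.28 Å too long. On the breaking bond: the forecast of 1.85 Å for C3-C7 came out 0.05 Å too long, which counts as a hit. On where the saddle point lies along the path: the blind forecast that the transition state would be central holds: the transition state is central.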